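`Clc1cccc([N:4]=[N+:5]=[N-:9])c1.C[C:2]([N+](=O)[O-])=[CH2:3]>>C[C@:2]1([N+](=O)[O-])[N:4](c2cccc(Cl)c2)[N:5]=[N:9][CH2:3]1`

`C[N:4]=[N+:5]=[N-:9].C[C:2]([N+](=O)[O-])=[CH2:3]>>C[N:4]1[N:5]=[N:9][CH2:3][C@:2]1(C)[N+](=O)[O-]`

As drawn, from left to right, either reaction is a 1,3-dipolar cycloaddition of an azide to an alkene.

One change separates the two structures: N4 carries a 3-chlorophenyl group in the 3-chlorophenyl member and a methyl group in the methyl member. That group sits directly on N4, an atom that gains a bond in the reaction. In the 3-chlorophenyl member the aromatic ring is attached to N4 through one ring carbon, and the chlorine stands at the meta position of that ring, further off from the reacting atoms. Everything else is drawn alike. Each azide is a chain of three nitrogens, N4, N5 and N9, with a formal plus charge on N5 and a formal minus charge on N9. The partner in both members is the same alkene: C2 bears a methyl group and a nitro group, and C3 is its methylene end, joined to C2 by a double bond. Two bonds form, N4-C2 and N9-C3, so the two ends of the azide close onto the two alkene carbons. No bond breaks as drawn. N4-N5 drops to a single bond, and C2-C3 drops to a single bond. N5-N9 is drawn as a double bond on both sides. Each product is a five-membered ring of three nitrogens in a row and two carbons, with no formal charge left on those nitrogens. N4 there still holds its group from the azide, and C2 is a stereocentre bearing the methyl group, the nitro group, N4 and C3.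

Every barrier below is an electronic energy in the gas phase; both levels are asked on one set of geometries, optimised at B3LYP-D3(BJ)/def2-SVP; gaps of 1.0 kcal/mol or less are left uncalled; the two barriers have one kind of zero: the separated molecules. For the 3-chlorophenyl member the barrier at M06-2X/def2-TZVP is 20.1 kcal/mol, for the methyl member it is 17.8 kcal/mol, a gap of 2.3 kcal/mol with the methyl member as the lower. The barriers at ωB97M-V/def2-TZVP are 17.7 kcal/mol for the 3-chlorophenyl member and 16.2 kcal/mol for the methyl member: the methyl member has the lower one, by 1.5 kcal/mol. The 3-chlorophenyl member's barrier moves by -2.4 kcal/mol from M06-2X/def2-TZVP to ωB97M-V/def2-TZVP, the methyl member's by -1.6 kcal/mol; the methyl member's barrier less the 3-chlorophenyl member's makes a gap of -2.3 kcal/mol before the change and of -1.5 kcal/mol after, a move of 0.8 kcal/mol. Over 490 counted pairs, made of 505 reactions of this class, a barrier's move has a median size of 2.3 kcal/mol, a gap's move one of 0.2 kcal/mol, and eight of ten gaps move by no more than 0.4 kcal/mol; among the 271 pairs with a called gap at M06-2X/def2-TZVP the order is the same at ωB97M-V/def2-TZVP for 256, the other way round for none and too close to call for 15; this pair is among those counted. With a further pair of the class in view, the gap at ωB97M-V/def2-TZVP is usually found within 0.4 kcal/mol of the gap at M06-2X/def2-TZVP; the barriers themselves move at least twice as far: 2.3 kcal/mol in the median against 0.2 kcal/mol; what is counted is how the change of level carries through a pair, not the error of either level. Worked on this pair: a move of 0.8 kcal/mol, beyond the 0.4 kcal/mol that eight of ten keep; the methyl member has the lower barrier at M06-2X/def2-TZVP and at ωB97M-V/def2-TZVP alike: the order holds.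

How often such an estimate holds was counted on some computed cases of the class; for further cases it may hold less often.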